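`C[C:9]1=[C:7](F)[CH2:1][S:4](=O)(=O)[CH2:5]1>>C[C:9]([C:7](F)=[CH2:1])=[CH2:5].O=[S:4]=O`

`C[C:9]1=[C:7](c2ccco2)[CH2:1][S:4](=O)(=O)[CH2:5]1>>C[C:9]([C:7](c1ccco1)=[CH2:1])=[CH2:5].O=[S:4]=O`

As drawn, from left to right, either reaction is a cheletropic loss of sulfur dioxide from a 3-sulfolene to a diene.

The single change: the group on C7, a fluorine atom in the fluoro member and a 2-furyl ring in the 2-furyl member. That furyl ring is attached through the carbon beside its oxygen. Everything else in the two drawings is shared. Each reactant is a five-membered ring of one sulfur and four carbons. Note to self, going round it: S4, C1, C7, C9, C5, back to S4. C1 and C5 are the methylene carbons on either side of S4, which carries two oxo oxygens. C7-C9 is the ring double bond, and C9 carries a methyl group. In both members, C1-S4 breaks and C5-S4 breaks, so S4 leaves with its two oxygens as sulfur dioxide. Reading the drawing left to right, C1-C7 rises to a double bond, C9-C5 rises to a double bond and C7-C9 drops to a single bond. The changed group stands on neither breaking bond. Its carbon, C7, is bonded directly to C1 and lies two bonds from C5, by way of C9. C7 has its double bond to C9 in the reactant and to C1 in the diene. The other product is that diene, with C1 and C5 as its methylene ends, the methyl group on C9 and the changed group on C7.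

A barrier means, for both members, the height above the reactant at its lowest located minimum; a gap is called only where it is larger than 1.0 kcal/mol; the barriers are told in electronic energy, in the gas phase; the geometries come from B3LYP-D3(BJ)/def2-SVP for both levels.

At M06-2X/def2-TZVP one finds a barrier of 32.0 kcal/mol for the fluoro member and of 35.1 kcal/mol for the 2-furyl member; the fluoro member's is the lower by 3.1 kcal/mol.

The barriers at ωB97M-V/def2-TZVP are 33.9 kcal/mol for the fluoro member and 37.3 kcal/mol for the 2-furyl member; the gap is 3.4 kcal/mol, and the lower barrier is the fluoro member's.

Between M06-2X/def2-TZVP and ωB97M-V/def2-TZVP the two barriers move by +1.9 kcal/mol (the fluoro member) and +2.2 kcal/mol (the 2-furyl member); the gap between the two, counted as the 2-furyl member's barrier less the fluoro member's, changes from +3.1 kcal/mol to +3.4 kcal/mol, by 0.3 kcal/mol.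

Over 397 counted pairs, made of 293 reactions of this class, the same change of level moves a barrier by 2.1 kcal/mol in the median and a pair's gap by 0.2 kcal/mol, sizes without sign; eight of ten gaps move by 0.4 kcal/mol or less; where the gap is called at M06-2X/def2-TZVP, in 240 pairs, the order holds at ωB97M-V/def2-TZVP in 227, turns in none and is too close to call in 13; this pair is one of those counted.

Turning to a further pair of the class, the gap at ωB97M-V/def2-TZVP is estimated as the gap at M06-2X/def2-TZVP, plus or minus 0.4 kcal/mol in eight cases of ten; a barrier by itself moves by 2.1 kcal/mol in the median, at least twice as far as a gap (0.2 kcal/mol); none of these numbers says how accurate either level is.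

For this pair the gap's move is 0.3 kcal/mol: within the 0.4 kcal/mol of eight in ten; the fluoro member has the lower barrier at M06-2X/def2-TZVP and at ωB97M-V/def2-TZVP alike: the order holds.

How often such an estimate holds was counted on some computed cases of the class; for further cases it may hold less often.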